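Here is the reaction, and you start with what sits at and beside its reacting atoms: `CC[C@@H]1[C@@H]([N+](=O)[O-])[C@@H:3]2[N:9]=[N:5][C@@:4]1(C)[N:1]=[N:8]2>>CC[C@@H]1[C@@H]([N+](=O)[O-])[CH:3]=[N:9][N:5]=[C:4]1C.[N:8]#[N:1]`. The step drawn here, read from left to right, is a retro-Diels-Alder loss of dinitrogen from the bicyclic adduct of an azine and an alkene.

Which atoms carry the change? Look at the two bridgeheads, C3 and C4. C3 carries one hydrogen, and its carbon neighbour in the saturated bridge carries the nitro group. C4 carries a methyl group, and its carbon neighbour in that bridge carries an ethyl group. Three bridges of two atoms each join C3 and C4: that pair of carbons, the doubly bonded pair N9 and N5, and the doubly bonded pair N1 and N8. What departs? The bridge of N1 and N8: C4-N1 breaks, N8-C3 breaks, and those two nitrogens go off as dinitrogen, with N1-N8 now a triple bond. The new six-membered ring is a different matter: C3-N9 rises to a double bond, C4-N5 rises to a double bond, and N9-N5 drops to a single bond. In that ring, C3 bears its hydrogen on one carbon-nitrogen double bond and C4 bears its methyl group on the other.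

Counted from the reactant at its lowest located minimum: electronic energies, gas phase, geometries from B3LYP-D3(BJ)/def2-SVP throughout. This step's barrier reads 8.4 kcal/mol at B3LYP/def2-SVP and 8.6 kcal/mol at B3LYP-D3(BJ)/def2-SVP, a move by +0.2 kcal/mol. Over 376 steps of the class, computed alike, that change has a median of +0.3 kcal/mol; its middle eight tenths run from +0.1 kcal/mol to +0.6 kcal/mol: this step lies inside that span. The class's median move is small, +0.3 kcal/mol, so it is the allowance that counts; for a next step computed alike expect the barrier at B3LYP-D3(BJ)/def2-SVP within 0.3 kcal/mol of its barrier at B3LYP/def2-SVP plus the class's median: eight of ten or more of the counted steps lay inside. Left as it stands, this step's 8.4 kcal/mol at B3LYP/def2-SVP lies 0.2 kcal/mol from its barrier at B3LYP-D3(BJ)/def2-SVP; once the median is added the distance is 0.1 kcal/mol (the sum: 8.7 kcal/mol): within the allowance. This step is itself among the 376 steps counted.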